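The acyl azide `CC(C)C[CH2:4][C:1](=O)[N:8]=[N+:7]=[N-:3]` has three groups around its reacting centre. The carbonyl carbon C1 holds its oxygen, the methylene carbon C4 of an alkyl chain that ends in a branch with two methyl groups, and the azide nitrogen N8, which is joined to N7 and through it to the terminal N3. On the other side stand the isocyanate `CC(C)CCN=C=O` and dinitrogen `N#N`. Reading the labels across `CC(C)C[CH2:4][C:1](=O)[N:8]=[N+:7]=[N-:3]>>CC(C)C[CH2:4][N:8]=[C:1]=O.[N:7]#[N:3]`, the alkyl chain has moved from carbon to nitrogen: C4-C1 breaks, C4-N8 forms, N8-N7 breaks, C1-N8 rises to a double bond, and N7-N3 rises to a triple bond, while N7 and N3 leave as dinitrogen.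

How high is the saddle point that connects these two sides? And how does that height change with the kind of energy quoted and the method behind it?

The level is ωB97M-V/def2-TZVP//B3LYP-D3(BJ)/def2-SVP in the gas phase and the energies are given in electronic energy, unless something else is named; a barrier is counted from the reactant at its lowest located minimum. On that footing the step has a 26.9 kcal/mol barrier in electronic energy above the reactant at its lowest located minimum at ωB97M-V/def2-TZVP//B3LYP-D3(BJ)/def2-SVP in the gas phase.

What becomes of this figure once vibrations enter? With zero-point energy included, the calculation arrives at a 24.1 kcal/mol barrier in electronic energy with zero-point energy above the reactant at its lowest located minimum at ωB97M-V/def2-TZVP//B3LYP-D3(BJ)/def2-SVP in the gas phase. The geometry's own method offers a parallel: going from electronic energy to electronic energy with zero-point energy at B3LYP-D3(BJ)/def2-SVP in the gas phase lowers the barrier, counted from the reactant at its lowest located minimum, by 2.8 kcal/mol. Thermal corrections lead on to a 24.5 kcal/mol barrier in enthalpy above the reactant at its lowest located minimum at ωB97M-V/def2-TZVP//B3LYP-D3(BJ)/def2-SVP in the gas phase. For the geometry's own method, going from electronic energy to enthalpy at B3LYP-D3(BJ)/def2-SVP in the gas phase lowers the barrier, counted from the reactant at its lowest located minimum, by 2.4 kcal/mol.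

The next kind is free energy, where the step shows a 23.9 kcal/mol barrier in free energy (harmonic, 1 atm) above the reactant at its lowest located minimum at ωB97M-V/def2-TZVP//B3LYP-D3(BJ)/def2-SVP in the gas phase. In the parallel series, going from electronic energy to free energy (harmonic, 1 atm) at B3LYP-D3(BJ)/def2-SVP in the gas phase lowers the barrier, counted from the reactant at its lowest located minimum, by 3.0 kcal/mol.

The treatment of low modes after Grimme gives each vibration an entropy between that of a harmonic oscillator and that of a free rotor, the closer to the rotor the softer the vibration, while zero-point energy and enthalpy stay harmonic. With that treatment the step has a 23.8 kcal/mol barrier in free energy (low modes after Grimme, 1 atm) above the reactant at its lowest located minimum at ωB97M-V/def2-TZVP//B3LYP-D3(BJ)/def2-SVP in the gas phase. Beside it, going from electronic energy to free energy (low modes after Grimme, 1 atm) at B3LYP-D3(BJ)/def2-SVP in the gas phase lowers the barrier, counted from the reactant at its lowest located minimum, by 3.1 kcal/mol.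

The standard state is the last thing to vary among the kinds of energy. The step then has a 23.9 kcal/mol barrier in free energy (harmonic, 1 M) above the reactant at its lowest located minimum at ωB97M-V/def2-TZVP//B3LYP-D3(BJ)/def2-SVP in the gas phase, and the companion figure is a 23.8 kcal/mol barrier in free energy (low modes after Grimme, 1 M) above the reactant at its lowest located minimum at ωB97M-V/def2-TZVP//B3LYP-D3(BJ)/def2-SVP in the gas phase. For the geometry's own method, going from electronic energy to free energy (harmonic, 1 M) at B3LYP-D3(BJ)/def2-SVP in the gas phase lowers the barrier, counted from the reactant at its lowest located minimum, by 3.0 kcal/mol, and going from electronic energy to free energy (low modes after Grimme, 1 M) at B3LYP-D3(BJ)/def2-SVP in the gas phase lowers the barrier, counted from the reactant at its lowest located minimum, by 3.1 kcal/mol.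

Now back to the electronic energy, and to the method behind it. What do other functionals and basis sets give on the same structures? On the geometries optimised at B3LYP-D3(BJ)/def2-SVP, the saddle point's and those of the minima on both sides, the barrier in electronic energy above the reactant at its lowest located minimum in the gas phase comes to 35.3 kcal/mol at B3LYP-D3(BJ)/def2-SVP, 34.9 kcal/mol at PBE0-D3(BJ)/def2-TZVP, 31.0 kcal/mol at ωB97X-D/6-311+G(d,p), 37.9 kcal/mol at ωB97X-D/def2-SVP and 26.9 kcal/mol at ωB97M-V/def2-TZVP. Taking the pairs one at a time, set against B3LYP-D3(BJ)/def2-SVP, PBE0-D3(BJ)/def2-TZVP//B3LYP-D3(BJ)/def2-SVP moves the barrier, counted from the reactant at its lowest located minimum, by 0.4 kcal/mol, which counts as about the same, both in electronic energy in the gas phase. In the next pair, set against B3LYP-D3(BJ)/def2-SVP, ωB97X-D/6-311+G(d,p)//B3LYP-D3(BJ)/def2-SVP lowers the barrier, counted from the reactant at its lowest located minimum, by 4.3 kcal/mol, both in electronic energy in the gas phase. In the remaining pair, set against B3LYP-D3(BJ)/def2-SVP, ωB97X-D/def2-SVP//B3LYP-D3(BJ)/def2-SVP raises the barrier, counted from the reactant at its lowest located minimum, by 2.6 kcal/mol, both in electronic energy in the gas phase.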